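`FC(F)(F)[CH2:7]\[CH:6]=[CH:9]/[CH:10]=[CH:11]\[CH:5]=[CH:1]\F`

C7 is a saturated carbon that bears the trifluoromethyl group and the hydrogen H7, and C1, at the far end of the chain, is an alkene carbon that bears a fluorine. The reaction as drawn is `FC(F)(F)[CH2:7]\[CH:6]=[CH:9]/[CH:10]=[CH:11]\[CH:5]=[CH:1]\F>>FC(F)(F)/[CH:7]=[CH:6]/[CH:9]=[CH:10]\[CH:11]=[CH:5]/[CH2:1]F`.

As drawn, from left to right, this step is a [1,7]-sigmatropic hydrogen shift.

The H7-C7 bond breaks and the H7-C1 bond forms. C7-C6, C9-C10 and C11-C5 each rise to a double bond, while C6-C9, C10-C11 and C5-C1 each drop to a single bond.

How can one hydrogen reach from C7 to C1? The forecaster pictured the chain coiling until the hydrogen could bridge the two ends. The forecaster reasoned, probably mistakenly, that the trifluoromethyl group would weaken the H7-C7 bond; such a group makes an adjacent C-H bond more acidic but tends to raise its dissociation energy. It judged that the fluorine on C1 should favour delivery of the hydrogen to that end. And what of the balance between the two sides? The forecaster judged that the substituent preferences should roughly cancel. In keeping with that supposed weakening, it reasoned that a hydrogen leaving a carbon bearing the trifluoromethyl group should tilt the step toward the product. It expected a step close to thermoneutral and marginally downhill.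

What must be settled before any number means anything? The level is ωB97M-V/def2-TZVP//B3LYP-D3(BJ)/def2-SVP in the gas phase and the energies are given in electronic energy, unless something else is named; a barrier is counted from the reactant at its lowest located minimum.

How high is the climb? The calculation finds a barrier in electronic energy above the reactant at its lowest located minimum at ωB97M-V/def2-TZVP//B3LYP-D3(BJ)/def2-SVP in the gas phase that comes to 31.7 kcal/mol. The blind forecast of 28.0 kcal/mol for the barrier in electronic energy above the reactant at its lowest located minimum at ωB97M-V/def2-TZVP//B3LYP-D3(BJ)/def2-SVP in the gas phase came out 3.7 kcal/mol too low.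

Is that bare figure the one to trust? Adding the vibrations at rest gives a barrier in electronic energy with zero-point energy above the reactant at its lowest located minimum at ωB97M-V/def2-TZVP//B3LYP-D3(BJ)/def2-SVP in the gas phase that comes to 28.9 kcal/mol. The next kind of energy brings a barrier in enthalpy above the reactant at its lowest located minimum at ωB97M-V/def2-TZVP//B3LYP-D3(BJ)/def2-SVP in the gas phase that comes to 28.1 kcal/mol. With entropy counted, the saddle point stands at a barrier in free energy (harmonic, 1 atm) above the reactant at its lowest located minimum at ωB97M-V/def2-TZVP//B3LYP-D3(BJ)/def2-SVP in the gas phase that comes to 30.7 kcal/mol.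

The harmonic entropy of soft vibrations invites a further question. The treatment of low modes after Grimme gives each vibration an entropy between that of a harmonic oscillator and that of a free rotor, closer to the rotor the softer the vibration, while zero-point energy and enthalpy stay harmonic. This treatment yields a barrier in free energy (low modes after Grimme, 1 atm) above the reactant at its lowest located minimum at ωB97M-V/def2-TZVP//B3LYP-D3(BJ)/def2-SVP in the gas phase that comes to 30.0 kcal/mol.

What of the standard state? The harmonic treatment then has a barrier in free energy (harmonic, 1 M) above the reactant at its lowest located minimum at ωB97M-V/def2-TZVP//B3LYP-D3(BJ)/def2-SVP in the gas phase that comes to 30.7 kcal/mol, and the Grimme treatment has a barrier in free energy (low modes after Grimme, 1 M) above the reactant at its lowest located minimum at ωB97M-V/def2-TZVP//B3LYP-D3(BJ)/def2-SVP in the gas phase that comes to 30.0 kcal/mol.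

Which starting point does all this rest on? The path begins in a minimum of its own, and the calculation assigns it a barrier in electronic energy above the minimum at the reactant end of the path at ωB97M-V/def2-TZVP//B3LYP-D3(BJ)/def2-SVP in the gas phase that comes to 27.1 kcal/mol.

Where does the step lead? The step ends in a reaction energy in electronic energy between the minima at the two ends of the path at ωB97M-V/def2-TZVP//B3LYP-D3(BJ)/def2-SVP in the gas phase that comes to 3.5 kcal/mol. Beside it stands a reaction energy in electronic energy between the minima at the two ends of the path at B3LYP-D3(BJ)/def2-SVP in the gas phase that comes to 3.4 kcal/mol. A third figure is a reaction energy in electronic energy between the separate, relaxed molecules of the two sides at ωB97M-V/def2-TZVP//B3LYP-D3(BJ)/def2-SVP in the gas phase that comes to 4.1 kcal/mol. The blind forecast of -1.0 kcal/mol for the reaction energy in electronic energy between the separate, relaxed molecules of the two sides at ωB97M-V/def2-TZVP//B3LYP-D3(BJ)/def2-SVP in the gas phase came out 5.1 kcal/mol too low.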